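`C/[N+:8]([CH2-:1])=[CH:3]/[C:10](C)=[O:7].CC[C:2]#[CH:6]`

When only the group on C2 of the alkyne changes, which other quantity goes along with the barrier?

Let us take this patiently, and begin with two members side by side, the ethyl member and the dimethoxyboryl member. The ethyl member is drawn `C/[N+:8]([CH2-:1])=[CH:3]/[C:10](C)=[O:7].CC[C:2]#[CH:6]>>CC[C:2]1=[CH:6][CH2:1][N:8](C)[C@@H:3]1[C:10](C)=[O:7]`, and the dimethoxyboryl member is drawn `C/[N+:8]([CH2-:1])=[CH:3]/[C:10](C)=O.COB(OC)[C:2]#[CH:6]>>COB(OC)[C:2]1=[CH:6][CH2:1][N:8](C)[C@@H:3]1[C:10](C)=O`. Read the left-hand partner of each. It is the same molecule in both, `[CH2-:1]/[N+:8](C)=[CH:3]\[C:10](C)=[O:7]`, and all five members start from it. In this partner, C1 is a methylene end with a formal negative charge, N8 carries a methyl group and a formal positive charge, and C3 carries a hydrogen and the carbonyl carbon C10. The right-hand partner is an alkyne, with C6 bearing a hydrogen and C2 bearing the group that varies.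

Now follow the labels through to the right-hand side. Two new bonds form, C3-C2 and C1-C6, and nothing is drawn as breaking. C2-C6, drawn triple in the alkyne, is drawn double in the product, and N8-C3 goes from double to single. The ring runs from N8 to C1, on to C6 and C2, then to C3 and back to N8. The product of each member, as drawn, holds a five-membered ring with one nitrogen in it.

What differs from member to member? The three remaining alkynes are `[CH:6]#[C:2]CO` for the hydroxymethyl member, `[CH:6]#[C:2]Br` for the bromo member and `[CH:6]#[C:2]c1ccccn1` for the 2-pyridyl member. In each case the variation sits directly on C2, an atom that takes up one of the new bonds. Sort the members by the atom attached to C2. Three carry carbon there: the ethyl, hydroxymethyl and 2-pyridyl members. The dimethoxyboryl member carries boron, which holds two methoxy groups, and the bromo member carries a single bromine atom. Within the carbon group, the ethyl and hydroxymethyl members attach through a methylene carbon, and the hydroxymethyl member has a hydroxyl group where the ethyl member has a methyl group. The 2-pyridyl member attaches through a ring carbon next to the ring nitrogen.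

What is open can be stated plainly. How high is each barrier? And which quantity changes along with it: the reaction energy, a charge, how far the new bonds have come, or a distance? We can go through these one at a time.

One convention comes in here: energies are given in electronic energy at ωB97M-V/def2-TZVP//B3LYP-D3(BJ)/def2-SVP in the gas phase, unless something else is named, and a barrier is counted from the separated molecules. Across the five members the calculation finds a range of 6.8 kcal/mol between the lowest and the highest value of the barrier in electronic energy above the separated molecules at ωB97M-V/def2-TZVP//B3LYP-D3(BJ)/def2-SVP in the gas phase in the series. The members line up in rising order of the barrier in electronic energy above the separated molecules at ωB97M-V/def2-TZVP//B3LYP-D3(BJ)/def2-SVP in the gas phase: the dimethoxyboryl member, 0.4 kcal/mol; the 2-pyridyl member, 2.3 kcal/mol; the hydroxymethyl member, 4.5 kcal/mol, and the bromo member, 5.2 kcal/mol, about the same; the ethyl member, 7.2 kcal/mol.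

Take the reaction energy next, the energy between the two sides of each drawn equation. The five members stand in rising order of the reaction energy in electronic energy between the separate, relaxed molecules of the two sides at ωB97M-V/def2-TZVP//B3LYP-D3(BJ)/def2-SVP in the gas phase: the bromo member, -77.7 kcal/mol; the hydroxymethyl member, -75.7 kcal/mol, and the 2-pyridyl member, -75.2 kcal/mol, about the same; the ethyl member, -71.4 kcal/mol; the dimethoxyboryl member, -65.9 kcal/mol. Does the reaction energy go along with the barrier here?

Among the five members, in five of the eight pairs that differ in both, the lower barrier in electronic energy above the separated molecules at ωB97M-V/def2-TZVP//B3LYP-D3(BJ)/def2-SVP in the gas phase goes with the higher reaction energy between the separate, relaxed molecules of the two sides, in the other three with the lower: the two do not go one way together; in one further pair the barrier differs though the reaction energy does not.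

Now we turn from the two ends of the reaction to the transition state itself. For everything that comes from here on, by bond order is meant the Wiberg bond order in the IAO basis, by charge the IAO charge, at B3LYP-D3(BJ)/def2-SVP. Start with the two alkyne carbons, which each take up a new bond. At the end bearing the hydrogen, the members stand in rising order of the charge on C6 at the transition state: the ethyl member, -0.26 e, and the bromo member, -0.25 e, and the hydroxymethyl member, -0.25 e, about the same; the 2-pyridyl member, -0.22 e, and the dimethoxyboryl member, -0.21 e, about the same. At the end bearing the group that varies, the values run in rising order of the charge on C2 at the transition state: the bromo member, -0.20 e; the dimethoxyboryl member, -0.16 e; the hydroxymethyl member, -0.07 e; the 2-pyridyl member, -0.04 e, and the ethyl member, -0.04 e, about the same. Does the charge on C2 go along with the barrier?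

Among the five members, in five of the eight pairs that differ in both, the lower barrier in electronic energy above the separated molecules at ωB97M-V/def2-TZVP//B3LYP-D3(BJ)/def2-SVP in the gas phase goes with the more negative charge on C2 at the transition state, in the other three with the less negative: the two do not go one way together; in one further pair the barrier differs though that charge does not.

How far have the new bonds come at that point? Along the path, the transition state is early in all five members. In the calculation, the two forming bonds have made 24% of their change in bond order on average at the transition state of the dimethoxyboryl member, and the two forming bonds have made 24% of their change in bond order on average at the transition state of the ethyl member. For the other members, the two forming bonds have made 23% of their change in bond order on average at the transition state of the hydroxymethyl member, the two forming bonds have made 21% of their change in bond order on average at the transition state of the 2-pyridyl member, and the two forming bonds have made 20% of their change in bond order on average at the transition state of the bromo member.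

How evenly do the two new bonds change? The calculation places the members in rising order of the synchronicity at the transition state: the dimethoxyboryl member, 0.56, and the 2-pyridyl member, 0.58, about the same; the ethyl member, 0.76, and the hydroxymethyl member, 0.76, about the same; the bromo member, 0.91. Which of the two new bonds has come further in the bromo, dimethoxyboryl and 2-pyridyl members? For the first of these, at the transition state of the bromo member, C1-C6 and C3-C2 are about equally far along. For the other two, at the transition state of the dimethoxyboryl member, C1-C6 is further along than C3-C2, and C1-C6 is further along than C3-C2 at the transition state of the 2-pyridyl member.

One quantity remains, the distance between C1 and C6, the two atoms that join at the end of the alkyne away from the varied group. The optimised structures have a C1-C6 distance of 2.13 Å at the transition state of the dimethoxyboryl member, a C1-C6 distance of 2.21 Å at the transition state of the 2-pyridyl member and a C1-C6 distance of 2.25 Å at the transition state of the hydroxymethyl member. Beside these stand a C1-C6 distance of 2.24 Å at the transition state of the ethyl member and a C1-C6 distance of 2.43 Å at the transition state of the bromo member. And does the C1-C6 distance at the transition state go along with the barrier?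

Among the five members, in six of the seven pairs that differ in both, the lower barrier in electronic energy above the separated molecules at ωB97M-V/def2-TZVP//B3LYP-D3(BJ)/def2-SVP in the gas phase goes with the shorter C1-C6 distance at the transition state, in the other one with the longer; in two further pairs the barrier differs though that distance does not.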